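On the board we have one drawing, and we take our time with it: `N#Cc1ccc([N:4]=[N+:9]=[N-:2])cc1.O=[N+]([O-])[CH:3]=[CH2:7]>>N#Cc1ccc([N:4]2[N:9]=[N:2][C@H:3]([N+](=O)[O-])[CH2:7]2)cc1`. With only these structures in view, the forecaster thought of the left-hand molecule as a dipole, but mistook N2 for its nucleophilic end, which in an azide is the substituted nitrogen, N4.

As drawn, from left to right, this step is a 1,3-dipolar cycloaddition of an azide to an alkene.

Partner A is `N#Cc1ccc([N:4]=[N+:9]=[N-:2])cc1`, which bears N2, N4 and N9, and partner B is `[CH2:7]=[CH:3][N+](=O)[O-]`, which bears C3 and C7. Reading the drawing, we see that two bonds must form, N4-C7 and N2-C3. The drawn product closes a ring through N4, N9, N2, C3 and C7, with the nitro group on C3 and the cyano-bearing ring on N4.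

The forecaster judged partner B to be strongly electron-poor. The nitro group should help by lowering the empty orbital of partner B. The cyano group on the ring was thought to lower the filled orbital of partner A and make it a weaker donor. The forecaster reasoned that this second effect would partly cancel the first, so the barrier should not be very low. It guessed a single figure for the climb from the complex of the two partners.

The forecaster expected an uneven transition state. It reasoned that C3 should have the smaller orbital coefficient. The forecaster expected N4-C7 to form ahead of N2-C3, and it guessed a length for each of the two. The forecaster concluded that a step of this kind should have a central transition state, roughly midway along the path.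

Now we turn to the calculation, and we begin with the geometry of the saddle point, which has a single imaginary frequency of 391i cm-1. Along the path the bonds change in one stage.

Take the bond at the aryl-bearing nitrogen: the optimised structure has N4-C7 at 2.05 Å at the transition state. The forecast of 2.15 Å for N4-C7 proved 0.10 Å too long, which counts as a hit.

At the other end of the dipole, the computed structure has N2-C3 at 2.19 Å. The forecast of 2.35 Å for N2-C3 proved 0.16 Å too long.

We want a yardstick for these distances, so we write the end of the path beside them. There we find N4-C7 at 1.46 Å at the product end of the path and N2-C3 at 1.48 Å.

How do the atoms move as they cross the saddle point? N4-C7 makes up 43% of the stretching of the two forming bonds in the imaginary mode, and N2-C3 makes up 57% of the stretching of the two forming bonds in the imaginary mode.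

How high is the climb to this structure? We fix our convention on the board: unless something else is named, barriers are counted from the complex of the two partners and given in electronic energy, in the gas phase, at ωB97M-V/def2-TZVP//B3LYP-D3(BJ)/def2-SVP. One set of structures, the saddle point and the minima on both sides as optimised at B3LYP-D3(BJ)/def2-SVP, gives a barrier in electronic energy above the complex of the two partners in the gas phase of 17.8 kcal/mol at B3LYP-D3(BJ)/def2-SVP, 19.3 kcal/mol at B3LYP-D3(BJ)/def2-TZVP, 23.0 kcal/mol at M06-2X/def2-TZVP, 16.7 kcal/mol at PBE0-D3(BJ)/def2-SVP and 21.2 kcal/mol at ωB97M-V/def2-TZVP. The blind forecast of 18.0 kcal/mol for the barrier in electronic energy above the complex of the two partners at ωB97M-V/def2-TZVP//B3LYP-D3(BJ)/def2-SVP in the gas phase proved 3.2 kcal/mol too low.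

Past the saddle point comes a reaction energy of -24.4 kcal/mol in electronic energy between the minima at the two ends of the path at ωB97M-V/def2-TZVP//B3LYP-D3(BJ)/def2-SVP in the gas phase.

What does a continuum around the molecules do to the climb? The barrier, counted from the separated molecules, falls by 1.6 kcal/mol on the way from the gas phase into the SMD (solvation model based on density) continuum model of acetonitrile, at B3LYP-D3(BJ)/def2-SVP, in electronic energy.

We look next at the frontier orbitals of the two separate molecules. Across the pair, the gap from the HOMO of partner A to the LUMO of partner B at B3LYP-D3(BJ)/def2-SVP, 4.2 eV, is smaller than the gap from the HOMO of partner B to the LUMO of partner A at B3LYP-D3(BJ)/def2-SVP, 6.1 eV.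

We pause for a definition of the quantities that come next: by bond order is meant the Wiberg bond order in the IAO basis, by charge the IAO charge, at B3LYP-D3(BJ)/def2-SVP. Between the partners, the charge stands like this: partner A has given up 0.03 e of charge at the transition state, and partner B has taken up 0.03 e of charge at the transition state.

On the new bonds, the saddle point carries a bond order of 0.38 for N4-C7 at the transition state and a bond order of 0.32 for N2-C3. The bonds of the old framework carry a bond order of 1.50 for C7-C3 and a bond order of 2.14 for N9-N2.

Where does this place the saddle point on the way to the product? N4-C7 stands at 40% of its change in bond order, and N2-C3 stands at 32% of its change in bond order. On average the two forming bonds stand at 36% of their change in bond order. The blind forecast that the transition state would be central does not hold: the saddle point is early.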